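Which bonds change in the step `O=C(c1ccc([C:3]#[N+:5][S-:8])cc1)C(F)(F)F.Cl[C:7]#[CH:4]>>O=C(c1ccc(-[c:3]2[n:5][s:8][c:7](Cl)[cH:4]2)cc1)C(F)(F)F`, and how high is its barrier?

The answer starts from the groups on the reacting atoms. In the first reactant, C3 carries an aryl ring, and the position para to C3 on that ring bears a trifluoroacetyl group: a carbonyl carbon with a trifluoromethyl group on it. C3 is joined by a triple bond to N5, which bears a formal positive charge. N5 is joined to S8, which bears a formal negative charge and has no other neighbour. This is a nitrile sulfide, and the chain C3, N5, S8 thus has the aryl ring at one end and sulfur at the other. The second reactant is a small alkyne: C7 bears the chlorine, C4 bears the hydrogen, and C4-C7 is a triple bond.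

Now read across the arrow. In the product C3 is bonded to C4 and S8 is bonded to C7, so two bonds form, C3-C4 and S8-C7, and none breaks. The product holds a ring of five atoms, an isothiazole, which runs C3, N5, S8, C7, C4 and back to C3. The chlorine stays on C7, which therefore stands next to S8. The hydrogen stays on C4, which stands between C3 and C7. C3-N5 and C4-C7 both remain as ring bonds, and neither is drawn as a triple bond any more. The formal charges on N5 and S8 are gone from the drawing. The aryl ring and the trifluoroacetyl group are drawn alike on both sides.

The height of the barrier is a matter for the calculation. Each number in a solvent rests on single points at the gas-phase geometries, in electronic energy at B3LYP-D3(BJ)/def2-SVP, and is set against the gas phase; the barrier is counted from the complex of the two partners; up to 0.5 kcal/mol counts as about the same. The calculation gives this step a barrier of 14.8 kcal/mol in the gas phase. Acetonitrile raises the barrier by 1.0 kcal/mol in the conductor-like model and raises it by 0.6 kcal/mol in SMD. Toluene raises the barrier by 0.5 kcal/mol in the conductor-like model and raises it by 0.2 kcal/mol in SMD: both count as about the same as in the gas phase. Between the two solvents in the conductor-like model the barrier differs by 0.5 kcal/mol, which counts as about the same. The charges are IAO charges. The labelled atoms are C3, N5 and S8 of the chain and C4 and C7 of the alkyne; C3-C4 and S8-C7 form at them, and C3-N5 and C4-C7 go from triple bonds to ring bonds as drawn. Signs aside, the labelled atoms bear 0.13 e more charge at the transition state than at the reactant end of the path. In every 100 steps computed alike whose labelled atoms bear over 0.10 e more charge, signs aside, at the transition state, acetonitrile in the conductor-like model lowers the barrier in 62, raises it in 17 and leaves it about the same in 21: this step belongs to the 17 with the higher barrier; in SMD acetonitrile raises this step's barrier.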